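What sits on the reacting atoms? Read it off the drawing: `C/[N+:7]([CH2-:8])=[CH:2]/[C:5](C)=O.C[C:4]#[C:3]CO>>C[N:7]1[CH2:8][C:4](C)=[C:3](CO)[C@H:2]1[C:5](C)=O`. As drawn, from left to right, this step is a 1,3-dipolar cycloaddition of an azomethine ylide to an alkyne. Begin with the ylide. N7 carries a positive formal charge and a methyl group. C8, the methylene end on N7, carries the negative formal charge. C2, doubly bonded to N7, bears one hydrogen and an acetyl group, whose carbonyl carbon is C5. And the alkyne? Its C4 bears a methyl group, and its C3 bears a hydroxymethyl group. Which bonds change, you ask? C2-C3 forms and C8-C4 forms. C3-C4 drops from a triple to a double bond, and C2-N7 from a double to a single bond. What do you hold in the product? A five-membered ring, running N7, C8, C4, C3, C2 and back to N7, with no formal charge on any atom. C2 is a stereocentre in the product, with its hydrogen, its acetyl group, N7 and C3 around it. Barriers are told in electronic energy, at B3LYP-D3(BJ)/def2-SVP; nothing was optimised in a solvent model: the gas-phase geometries are kept, and the energy in such a model is computed on them as they are; a barrier is counted from the separated molecules. This step has a barrier of 3.5 kcal/mol in the gas phase and one of 4.9 kcal/mol in a conductor-like polarizable continuum model of toluene: a change of +1.4 kcal/mol. Among the steps counted for the class, 142 in all, this change of medium moves the barrier by +1.4 kcal/mol in the median; +1.0 kcal/mol to +1.7 kcal/mol covers eight of ten steps; this step belongs to those counted and lies within that span. When a further step of the class is taken up, add 1.4 kcal/mol to the value in the gas phase, and the result estimates that step's barrier in the conductor-like model of toluene; that estimate has a margin of 0.4 kcal/mol (so far does the span reach from its median); the margin tells how well the one medium's barrier can stand in for the other's, nothing on the continuum model's accuracy. For the step at hand, 3.5 kcal/mol plus 1.4 kcal/mol gives 4.9 kcal/mol, the very value computed in the conductor-like model of toluene, to the tenth; had nothing been added, 1.4 kcal/mol would lie between the two.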